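I begin with what the forecaster could see: the structures, the bonds that change, and what was asked. It could see no number of the calculation. I put myself in that position and write the reaction down: `CC(C)(C)[N+:3](=[CH2:5])[O-:4].O=C[CH:1]=[CH2:2]>>CC(C)(C)[N:3]1[CH2:5][C@H:1](C=O)[CH2:2][O:4]1`.

I read the left side. C5 carries two hydrogens and is doubly bonded to N3. N3 carries a formal plus charge and a tert-butyl group, and O4 carries a formal minus charge. Then the other molecule. C1 and C2 share the double bond, C1 bears the formyl group, and C2 is a methylene end. Now the right side of the arrow. The product is a ring of five atoms: N3, C5, C1, C2 and O4. Two bonds form, C5-C1 and O4-C2. C5-N3 drops to a single bond. C1-C2 drops to a single bond. The formyl group stays on C1, and the tert-butyl group stays on N3.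

As drawn, from left to right, this step is a 1,3-dipolar cycloaddition of a nitrone to an alkene.

Partner A is `[CH2:5]=[N+:3]([O-:4])C(C)(C)C`, which bears N3, O4 and C5, and partner B is `[CH2:2]=[CH:1]C=O`, which bears C1 and C2.

Now I follow the forecaster's line of thought. The forecaster reasoned that C5 would couple with C1, mistaking C5 for the nucleophilic end, which in a nitrone is the oxygen, and C1 for the electrophilic carbon, which in this alkene is C2. On that mistaken premise, the forecaster judged that bond formation at O4 would be the weaker interaction. The forecaster expected C5-C1 to be the shorter bond at the transition state and O4-C2 to lag behind. The forecaster reasoned that the step would be exothermic and that the transition state would be early. The forecaster expected long forming distances at such a transition state. The forecaster guessed a figure for each of them. The forecaster reasoned that the complex of the two partners would already gain some stabilisation. The forecaster guessed a figure for the barrier above that complex.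

I stop there and turn to the calculation, one item at a time. I will take the geometry, then the bond orders, then the orbitals, then the energies.

I take the carbon-carbon bond first. The optimised structure has C5-C1 at 2.31 Å at the transition state. The forecast of 2.20 Å for C5-C1 turned out 0.11 Å too short, which counts as a hit.

Then the carbon-oxygen bond. Here I read O4-C2 at 1.81 Å. The forecast of 2.40 Å for O4-C2 turned out 0.59 Å too long.

I want a reference for those two distances. The finished ring gives me C5-C1 at 1.56 Å at the product end of the path and O4-C2 at 1.43 Å.

A length is one measure. I want a second one. Bond orders are Wiberg bond orders in the IAO basis, at B3LYP-D3(BJ)/def2-SVP. How far has each new bond come? I read a bond order of 0.31 for C5-C1 at the transition state and a bond order of 0.55 for O4-C2. I look at the bonds that give up order too. There I find a bond order of 1.46 for C5-N3, then a bond order of 1.33 for C1-C2, then a bond order of 1.14 for N3-O4.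

Now I set each new bond against its end point. For the carbon-carbon bond, C5-C1 has covered 30% of the way to its product bond order. For the carbon-oxygen bond, O4-C2 has covered 55% of the way to its product bond order. On average the two forming bonds stand at 43% of their change in bond order.

Where does that place the transition state on the path? The blind forecast that the transition state would be early does not hold: the saddle point is central.

Which bond runs in front? At the transition state, C5-C1 is less advanced than O4-C2. As for the sequence, along the path O4-C2 changes before C5-C1. The blind forecast that C5-C1 would be the shorter bond and O4-C2 would lag behind does not hold. How many stages are there? The path runs in one stage. I check the motion at the saddle point as well. It shows a single imaginary frequency of 426i cm-1. Of the stretching of the two forming bonds in the imaginary mode, O4-C2 makes up 65%.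

On to the frontier orbitals. I pair the HOMO of partner A at -6.0 eV at B3LYP-D3(BJ)/def2-SVP with the LUMO of partner B at -2.1 eV at B3LYP-D3(BJ)/def2-SVP. The gap from the HOMO of partner A to the LUMO of partner B at B3LYP-D3(BJ)/def2-SVP, 4.0 eV, is smaller than the gap from the HOMO of partner B to the LUMO of partner A at B3LYP-D3(BJ)/def2-SVP, 6.6 eV.

Energies come next. Unless something else is named, barriers are counted from the complex of the two partners and given in electronic energy, in the gas phase, at ωB97M-V/def2-TZVP//B3LYP-D3(BJ)/def2-SVP. I start with the step as a whole, which comes out with a reaction energy of -23.0 kcal/mol at ωB97M-V/def2-TZVP//B3LYP-D3(BJ)/def2-SVP in the gas phase, in electronic energy, between the minima at the two ends of the path.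

What does it cost to reach the geometry of the saddle point? The electronic distortion energy of partner B at B3LYP-D3(BJ)/def2-SVP in the gas phase, 13.4 kcal/mol, is larger than that of partner A, 11.8 kcal/mol. Against that cost stands an electronic interaction energy of -24.9 kcal/mol between the two distorted partners at the transition state at B3LYP-D3(BJ)/def2-SVP in the gas phase.

Now the climb itself. The calculation arrives at a 10.5 kcal/mol barrier at ωB97M-V/def2-TZVP//B3LYP-D3(BJ)/def2-SVP in the gas phase, in electronic energy, above the complex of the two partners. The blind forecast of 14.0 kcal/mol for the barrier in electronic energy above the complex of the two partners at ωB97M-V/def2-TZVP//B3LYP-D3(BJ)/def2-SVP in the gas phase turned out 3.5 kcal/mol too high.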